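What does the step below do to the bonds between its labelled atoms, and how high is its barrier?

In `C[C@@H:8](C1CCCC1)[C:3](=O)[CH:2]=[N+:7]=[N-:5]>>C[C@@H:8](C1CCCC1)[CH:2]=[C:3]=O.[N:7]#[N:5]`, C8 bears a methyl group, a hydrogen and a cyclopentyl group, a five-membered carbon ring, and is joined to the carbonyl carbon C3. The step drawn here, read from left to right, is a Wolff rearrangement.

The reactant is an alpha-diazo ketone. C3 carries the carbonyl oxygen and stands between two carbons, C8 on one side and C2 on the other. C2 bears one hydrogen and is doubly bonded to N7, and N7 is doubly bonded to the end nitrogen N5. N7 carries a formal positive charge and N5 a formal negative charge. One molecule goes in and two come out: a ketene, which holds the whole carbon skeleton and the oxygen, and dinitrogen, made of N7 and N5.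

Two bonds break and one forms. C2-N7 breaks, which sets the two nitrogens free from the carbon skeleton. C8-C3 breaks, and C8-C2 forms in the same step, so the carbon bearing the methyl and cyclopentyl groups passes from C3 to its neighbour C2. C3-C2 rises to a double bond. N7-N5, double in the reactant as drawn, is triple in dinitrogen. The carbon-oxygen bond is double on both sides of the arrow, and the methyl group and the cyclopentyl ring stay on C8 untouched. C8 is a stereocentre, and the drawing keeps its configuration, with C2 in the place of C3.

In the ketene, C2 bears the hydrogen, C8 and a double bond to C3, and C3 bears C2 and the oxygen, each by a double bond. Neither product carries a formal charge.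

Both barriers count from the reactant at its lowest located minimum, at B3LYP-D3(BJ)/def2-SVP, with geometries and harmonic frequencies of that level, as an ideal gas at 298.15 K and 1 atm; in this class one molecule passes through the saddle point. From electronic to Gibbs free energy a barrier adds three changes: zero-point energy, thermal enthalpy, and entropy times minus the temperature. This reaction's barrier: 42.0 kcal/mol in electronic energy, 39.0 kcal/mol in free energy; the correction is -3.0 kcal/mol. By itself the entropy term is -0.1 kcal/mol: on one molecule's way to the saddle point, translation and nearly all rotation stay as they were. 104 reactions counted for the class: a median correction of -4.9 kcal/mol, four in five between -5.6 kcal/mol and -3.6 kcal/mol; here it lies over that range. For a further reaction of the class: its electronic barrier less 4.9 kcal/mol, margin 1.3 kcal/mol: enough in at least four of five counted reactions. Here: 37.1 kcal/mol with the median correction, 39.0 kcal/mol by the calculation: 1.9 kcal/mol apart, outside the margin. B3LYP-D3(BJ)/def2-SVP puts this step's electronic barrier too high: on the same geometries ωB97M-V/def2-TZVP gives 33.7 kcal/mol.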